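As drawn in `C/[CH:3]=[CH:4]/[CH2:9][CH2:8]/[CH:7]=[CH:2]/C(F)F`, the methyl group sits on C3 and the difluoromethyl group on C2, so each of these two reacting atoms carries one substituent and one hydrogen. The two fluorine atoms stand on the carbon attached to C2, one atom outside the reacting set. The remaining reacting atoms carry hydrogen alone: one each on C4 and C7, two each on C9 and C8. The molecule is an open chain of eight carbon atoms with two carbon-carbon double bonds, one between C3 and C4 and one between C7 and C2, and the methylene groups C9 and C8 link them. Read along the chain, the reacting stretch runs C3, C4, C9, C8, C7, C2, so the two substituted carbons stand at its ends and the methyl and difluoromethyl groups lie outside it.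

The reaction is `C/[CH:3]=[CH:4]/[CH2:9][CH2:8]/[CH:7]=[CH:2]/C(F)F>>C[C@@H:3]([CH:4]=[CH2:9])[C@@H:2](C(F)F)[CH:7]=[CH2:8]`. C3-C2 forms between the two ends of that stretch, and C9-C8, the bond at its centre, breaks. In the same step C4-C9 rises to a double bond and C8-C7 rises to a double bond, while C3-C4 drops to a single bond and C7-C2 drops to a single bond. At the transition state these six atoms form a ring.

The product `[CH2:8]=[CH:7][C@H:2](C(F)F)[C@@H:3](C)[CH:4]=[CH2:9]` is an isomer of the reactant, again an open chain with two double bonds, both now at the chain ends, with C9 and C8 as methylene ends. The methyl group stays on C3 and the difluoromethyl group stays on C2, and these two carbons are now neighbours. C3 bears methyl, a vinyl group made of C4 and C9, and one hydrogen. C2 bears difluoromethyl, a vinyl group made of C7 and C8, and one hydrogen. Each of the two is a stereocentre, with its configuration drawn in the product.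

This reaction's class has a card, which rests on 36 reactions of our own computing; each is, as drawn, a Cope rearrangement, and has a path that joins its two ends; all of them are computed here along the path that passes through a chair-shaped saddle point, and start from a 1,6-disubstituted 1,5-diene. The level is ωB97M-V/def2-TZVP//B3LYP-D3(BJ)/def2-SVP in the gas phase, the energies are electronic, and a barrier counts from the minimum at the reactant end of the path. Eight of ten barriers of the card lie between 38.3 kcal/mol and 41.6 kcal/mol; the median is 39.5 kcal/mol. As an estimate for a member left out, the median of the others has a mean absolute error of 1.0 kcal/mol; for 86% of the members it lies within two kcal/mol. Left out in its turn, this reaction is given 39.5 kcal/mol. Computed for this reaction itself, the barrier is 39.6 kcal/mol. Against the card's middle eight tenths this barrier lies inside the span. At 0.1 kcal/mol too low, the estimate's miss is smaller than the card's mean error of 1.0 kcal/mol. At the saddle point, for C3-C2 eight of ten of the card's reactions have 2.11 Å to 2.17 Å, the card estimates 2.15 Å, and the calculation gives 2.13 Å; for C9-C8 eight of ten of the card's reactions have 2.16 Å to 2.28 Å, the card estimates 2.23 Å, and the calculation gives 2.16 Å. As judged by how far its bonds have changed, the saddle point is central.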